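Look at what sits on and next to the reacting atoms in this reaction: `N#CC[C:6]#[N+:5][S-:7].CS[CH:2]=[CH2:1]>>CS[C@@H:2]1[S:7][N:5]=[C:6](CC#N)[CH2:1]1`. The step drawn here, read from left to right, is a 1,3-dipolar cycloaddition of a nitrile sulfide to an alkene.

Take the left-hand molecule, `N#CC[C:6]#[N+:5][S-:7]`. What does C6 carry? One substituent, a cyanomethyl group: a methylene joined to a cyano group, whose atoms bear no labels here. C6 is triply bonded to N5. N5 carries a formal positive charge, and it is joined to S7, which carries a formal negative charge. So the reacting chain runs C6, N5, S7, with carbon at one end and sulfur at the other.

Now the partner, `CS[CH:2]=[CH2:1]`. What do you see on its two alkene carbons? C2 bears a methylsulfanyl group and one hydrogen, and C1 is a methylene end with two hydrogens. The sulfur of that methylsulfanyl group is a separate atom from S7, and it has no label.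

Which bonds change? Two bonds form, C6-C1 and S7-C2. So the carbon end of the chain joins the methylene end of the alkene, and the sulfur end joins the alkene carbon that bears the methylsulfanyl group. C1-C2 drops to a single bond. C6-N5 is drawn triple on the left and double on the right.

What is new in the product, `CS[C@H:2]1[CH2:1][C:6](CC#N)=[N:5][S:7]1`? A five-membered ring closed through C1, C2, S7, N5 and C6. C2 is now a stereocentre, drawn as one configuration, and the formal charges on N5 and S7 are gone.

Both barriers are electronic energies in the gas phase, counted from the complex of the two partners, on geometries from B3LYP-D3(BJ)/def2-SVP. Counted from the separated molecules this step's barrier at M06-2X/def2-TZVP is 4.9 kcal/mol: the two first bind to a complex 8.8 kcal/mol below them, and it is from that complex that the climb to the saddle point starts; so the barriers here count from it. This step's barrier reads 13.7 kcal/mol at M06-2X/def2-TZVP and 13.5 kcal/mol at ωB97M-V/def2-TZVP, a move by -0.2 kcal/mol. Over 667 steps of the class, computed alike, that change has a median of -0.9 kcal/mol; its middle eight tenths run from -1.5 kcal/mol to -0.3 kcal/mol: this step lies over the upper end of that span. What to allow for on a next step of this class computed alike: 0.6 kcal/mol around the barrier at M06-2X/def2-TZVP with the class's median added, as in eight of ten or more of these steps. This step's own sum, 12.8 kcal/mol, misses its barrier at ωB97M-V/def2-TZVP by 0.7 kcal/mol: more than the allowance; with nothing added the two barriers lie 0.2 kcal/mol apart; this step is one of the 667 steps counted.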